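I start from the drawing: `CC(C)O[C:9](=[CH2:5])[CH2:1][S@@+:3](C)[CH2-:2]>>CC(C)O[C:9]([CH2:5][CH2:2][S:3]C)=[CH2:1]`. C9 carries the isopropoxy group through its oxygen and has a double bond to the methylene end C5. C1 is a methylene that links C9 to S3. S3 bears the positive charge, a methyl group and the carbanion carbon C2. So the two formal charges sit side by side on S3 and C2. I commit to the changes. C5-C2 forms and C1-S3 breaks. C9-C1 rises to a double bond, and C5-C9 drops to a single bond. At the transition state the reacting atoms form a ring of five atoms.

As drawn, from left to right, this step is a [2,3]-sigmatropic rearrangement of an allylic sulfonium or ammonium ylide.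

What should the climb cost? The forecaster reasoned that C2 has no acceptor beside it, so it should be a reactive nucleophile. It reasoned that the soft ylide would already hold C2 close to C5. Both points should ease the climb. And the energy released? The forecaster reasoned that a separated pair of charges would collapse into a neutral sulfide. It argued that a new carbon-carbon bond would replace a weak bond to charged sulfur.

Now I fix my convention. Unless something else is named, barriers are counted from the reactant at its lowest located minimum and given in electronic energy, in the gas phase, at ωB97M-V/def2-TZVP//B3LYP-D3(BJ)/def2-SVP. The saddle point stands at a 10.7 kcal/mol barrier at ωB97M-V/def2-TZVP//B3LYP-D3(BJ)/def2-SVP in the gas phase, in electronic energy, above the reactant at its lowest located minimum. The blind forecast of 11.0 kcal/mol for the barrier in electronic energy above the reactant at its lowest located minimum at ωB97M-V/def2-TZVP//B3LYP-D3(BJ)/def2-SVP in the gas phase lies 0.3 kcal/mol over the calculated value and counts as a hit.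

I walk through the kinds of energy. I add zero-point energy and have a 9.8 kcal/mol barrier at ωB97M-V/def2-TZVP//B3LYP-D3(BJ)/def2-SVP in the gas phase, in electronic energy with zero-point energy, above the reactant at its lowest located minimum. Enthalpy brings a 9.5 kcal/mol barrier at ωB97M-V/def2-TZVP//B3LYP-D3(BJ)/def2-SVP in the gas phase, in enthalpy, above the reactant at its lowest located minimum. Now free energy: I note a 10.5 kcal/mol barrier at ωB97M-V/def2-TZVP//B3LYP-D3(BJ)/def2-SVP in the gas phase, in free energy (harmonic, 1 atm), above the reactant at its lowest located minimum. The low modes get their own treatment, and I write down a 10.3 kcal/mol barrier at ωB97M-V/def2-TZVP//B3LYP-D3(BJ)/def2-SVP in the gas phase, in free energy (low modes after Grimme, 1 atm), above the reactant at its lowest located minimum.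

The standard state of a dissolved species is a fixed concentration, the molar one, in place of a fixed pressure. Switching to it, I take a 10.5 kcal/mol barrier at ωB97M-V/def2-TZVP//B3LYP-D3(BJ)/def2-SVP in the gas phase, in free energy (harmonic, 1 M), above the reactant at its lowest located minimum. Beside it I put a 10.3 kcal/mol barrier at ωB97M-V/def2-TZVP//B3LYP-D3(BJ)/def2-SVP in the gas phase, in free energy (low modes after Grimme, 1 M), above the reactant at its lowest located minimum.

I end where the step leads. The path closes with a reaction energy of -50.8 kcal/mol at ωB97M-V/def2-TZVP//B3LYP-D3(BJ)/def2-SVP in the gas phase, in electronic energy, between the minima at the two ends of the path. The step also has a reaction energy of -53.8 kcal/mol at ωB97M-V/def2-TZVP//B3LYP-D3(BJ)/def2-SVP in the gas phase, in electronic energy, between the reactant and the product, each at its lowest located minimum. It carries as well a reaction energy of -54.0 kcal/mol at B3LYP-D3(BJ)/def2-SVP in the gas phase, in electronic energy, between the minima at the two ends of the path. The blind forecast of -44.0 kcal/mol for the reaction energy in electronic energy between the reactant and the product, each at its lowest located minimum at ωB97M-V/def2-TZVP//B3LYP-D3(BJ)/def2-SVP in the gas phase lies 9.8 kcal/mol over the calculated value.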